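Look with me at what sits on the reacting atoms in `F[C:8](=[CH2:9])[CH:4]=[O:6].C1C[CH:3]=[CH:2]O1>>F[C:8]1=[CH:4][O:6][C@@H:2]2OCC[C@@H:3]2[CH2:9]1`. The open-chain partner, `[CH2:9]=[C:8](F)[CH:4]=[O:6]`, carries a fluorine on C8, and you find C8 between two neighbours: the methylene end C9, joined to it by a double bond, and the aldehyde carbon C4, which holds one hydrogen and a double bond to O6. So C9, C8, C4 and O6 make an unbroken chain of four atoms with two double bonds in it. The other partner, `[CH:3]1=[CH:2]OCC1`, is a five-membered ring with one oxygen in it. Its one double bond is C3-C2; C2 is bonded directly to the ring oxygen, and C3 to a ring methylene group.

Which atoms can meet? On the chain you have the ends C9 and O6, on the ring you have C3 and C2. Which end goes to which? The product as drawn, `F[C:8]1=[CH:4][O:6][C@@H:2]2OCC[C@@H:3]2[CH2:9]1`, tells you: C9-C3 forms and O6-C2 forms. C2 is the carbon that carries the ring oxygen, so it holds two oxygens in the product.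

What becomes of the old double bonds? C3-C2 drops to a single bond, C9-C8 drops to a single bond and C4-O6 drops to a single bond, while C8-C4 rises to a double bond. The fluorine stays on C8, and C4 keeps its bond to O6, now a single one. No atom is lost: C9 keeps its two hydrogens as a ring methylene, and C2, C3 and C4 keep one hydrogen each. Count round C8, C4, O6, C2, C3 and C9 in the product and you have a new six-membered ring, fused to the five-membered ring at C3-C2. At the saddle point the reacting atoms form a ring of six atoms, and its shape is endo.

How high is the barrier to this step? No structure was relaxed in a solvent: each number there rests on single points at the gas-phase geometries and is set against the gas phase; energies are electronic, at B3LYP-D3(BJ)/def2-SVP, the barrier counted from the complex of the two partners; 0.5 kcal/mol or less counts as about the same. For this step the calculation gives a barrier of 19.2 kcal/mol in the gas phase. Acetonitrile lowers the barrier by 2.7 kcal/mol in the conductor-like model and lowers it by 2.6 kcal/mol in SMD. Toluene lowers the barrier by 1.3 kcal/mol in the conductor-like model and lowers it by 1.1 kcal/mol in SMD. Of the two solvents in the conductor-like model, acetonitrile gives the lower barrier, by 1.4 kcal/mol. By charge is meant the IAO charge. The labelled atoms are C2, C3, C4, O6, C8 and C9 as drawn: at them C9-C3 and O6-C2 form, C8-C4 rises to a double bond, C9-C8 drops to a single bond, C4-O6 drops to a single bond and C3-C2 drops to a single bond. The labelled atoms bear 0.12 e less charge, whatever its sign, at the transition state than at the reactant end of the path. Take 100 steps computed alike whose labelled atoms bear over 0.10 e less charge, signs aside, at the transition state: acetonitrile in the conductor-like model lowers the barrier in 31 of them, leaves it about the same in 38 and raises it in 31; this step is among the 31 with the lower barrier; in SMD acetonitrile lowers this step's barrier.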